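How close can one come to the barrier and the transition state of this step from the structures alone?

Let us begin with what the forecaster had in front of it. It could see the structures, the bonds that change, the level, the medium and what was asked. It could see no number from the calculation. So let us look at those structures as it did. Here is the step as drawn: `CC(=O)O/[CH:5]=[CH:7]/[CH:6]=[CH:2]/CCC[CH:9]=[CH2:8]>>CC(=O)O[C@@H:5]1[CH2:8][C@@H:9]2CCC[C@@H:2]2[CH:6]=[CH:7]1`.

As drawn, from left to right, this step is an intramolecular Diels-Alder reaction.

Read the open chain from the ester end. C5 carries the oxygen of the ester group. The double bonds C7-C5 and C2-C6 are joined through the single bond C6-C7. From C2, a chain of three methylene carbons runs to C9, and C8 is the methylene end of the alkene. Two bonds form, C2-C9 and C5-C8. C6-C7 rises to a double bond, while C2-C6, C7-C5 and C9-C8 each drop to a single bond. The product has a five-membered ring fused to a six-membered ring, and the ester group sits on the six-membered ring.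

The forecaster reasoned that the alkene carried no activating group. It expected no strong polarisation to speed the step. It reasoned that the chain would hold the two partners together, and that reaching the bent cis arrangement would still cost something. It expected a barrier typical of an unactivated step with a tether.

The forecaster expected the two forming bonds to differ at the transition state. It reasoned that the short chain would enforce C2-C9, so that this bond would be the shorter one. It thought that C5-C8 would trail, since the oxygen beside C5 would stabilise residual positive character. The forecaster reasoned that both distances would lie in the usual range for a concerted step, and that the transition state would sit centrally between reactant and product.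

Now let us turn to the calculation, beginning with the energies. Unless something else is named, an energy here is a free energy (low modes after Grimme, 1 M) at ωB97M-V/def2-TZVP on geometries from B3LYP-D3(BJ)/def2-SVP in the gas phase and a barrier is counted from the minimum at the reactant end of the path. Across the whole step the calculation has a reaction energy that comes to -35.1 kcal/mol in free energy (low modes after Grimme, 1 M) between the minima at the two ends of the path at ωB97M-V/def2-TZVP//B3LYP-D3(BJ)/def2-SVP in the gas phase. Next comes the climb to the saddle point. One set of structures, the saddle point and the minima on both sides as optimised at B3LYP-D3(BJ)/def2-SVP, gives a barrier in free energy (low modes after Grimme, 1 M) above the minimum at the reactant end of the path in the gas phase of 21.2 kcal/mol at B3LYP-D3(BJ)/def2-SVP, 21.1 kcal/mol at B3LYP-D3(BJ)/6-31G(d), 25.1 kcal/mol at ωB97X-D/def2-SVP, 27.2 kcal/mol at ωB97X-D/def2-TZVP and 25.7 kcal/mol at ωB97M-V/def2-TZVP. The blind forecast of 27.0 kcal/mol for the barrier in free energy (low modes after Grimme, 1 M) above the minimum at the reactant end of the path at ωB97M-V/def2-TZVP//B3LYP-D3(BJ)/def2-SVP in the gas phase turned out 1.3 kcal/mol too high, which counts as a hit.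

Now the geometry. The saddle point carries a single imaginary frequency of 505i cm-1, and the path has a single stage. Take the bond at the tether: the optimised structure has a C2-C9 distance of 2.29 Å at the transition state. The forecast of 2.15 Å for C2-C9 turned out 0.14 Å too short, which counts as a hit. The other forming bond shows a C5-C8 distance of 2.18 Å. The forecast of 2.35 Å for C5-C8 turned out 0.17 Å too long. Side by side, C2-C9 at the transition state, 2.29 Å, is longer than C5-C8, 2.18 Å. The forecast that C2-C9 would be the shorter bond, with C5-C8 trailing, does not hold. For comparison, the calculation also has a C2-C9 distance of 1.55 Å at the product end of the path and a C5-C8 distance of 1.52 Å. In the imaginary mode, C2-C9 makes up 47% of the stretching of the two forming bonds in the imaginary mode, and C5-C8 makes up 53% of the stretching of the two forming bonds in the imaginary mode.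

Distances are one measure of how far the bonds have come, and bond orders are another. Here, by bond order is meant the Wiberg bond order in the IAO basis, by charge the IAO charge, at B3LYP-D3(BJ)/def2-SVP. On this measure, the bond order of C2-C9 at the transition state, 0.33, is smaller than that of C5-C8, 0.39. Within the four-carbon unit, the saddle point has C2-C6 with a bond order of 1.48 at the transition state, C6-C7 with a bond order of 1.40 and C7-C5 with a bond order of 1.42. The alkene contributes C9-C8 with a bond order of 1.51. C2-C9 has made 34% of its change in bond order, and C5-C8 has made 39% of its change in bond order. On average the two forming bonds stand at 36% of their change in bond order, and the calculation gives a synchronicity of 0.93 at the transition state. At the transition state, C5-C8 and C2-C9 are about equally far along. As for where the saddle point stands along the path, the blind forecast that the transition state would be central does not hold: the saddle point is early.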